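The question: how high is the barrier of the step `CS/[CH:4]=[CH:3]/[CH:1]=[CH2:9].Clc1ccccc1[CH:8]=[O:6]>>CS[C@@H:4]1[CH:3]=[CH:1][CH2:9][C@H:8](c2ccccc2Cl)[O:6]1`, and how far does that number differ from one level of theory to another?

Two bonds form, C9-C8 and C4-O6, and no bond breaks as drawn. C8-O6 drops to a single bond. C9-C1 and C3-C4 each drop to a single bond, and C1-C3 rises to a double bond. C4 carries the methylsulfanyl group and C8 carries the chlorophenyl ring. O6, C4, C3, C1, C9 and C8 make up the six-membered ring of the product. As drawn, from left to right, this step is a hetero-Diels-Alder reaction of a diene with a heterodienophile.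

The saddle point and the minima on both sides were optimised at B3LYP-D3(BJ)/def2-SVP, and every other level is a single point on those geometries. At the saddle point the reacting atoms form a ring of six atoms, and its shape is endo. What barrier does the geometry's own level give? What do the other levels give on those geometries? How far does each stand from the value of the geometry's own level?

The setting, unless another is named: electronic energy, B3LYP-D3(BJ)/def2-SVP, the gas phase, with a barrier measured from the separated molecules. The calculation places the saddle point at a barrier of 12.7 kcal/mol above the separated molecules, in electronic energy at B3LYP-D3(BJ)/def2-SVP in the gas phase. A second basis set gives a barrier of 12.7 kcal/mol above the separated molecules, in electronic energy at B3LYP-D3(BJ)/6-31G(d)//B3LYP-D3(BJ)/def2-SVP in the gas phase. A third basis set brings a barrier of 16.8 kcal/mol above the separated molecules, in electronic energy at B3LYP-D3(BJ)/def2-TZVP//B3LYP-D3(BJ)/def2-SVP in the gas phase. A single point with a second functional comes to a barrier of 10.2 kcal/mol above the separated molecules, in electronic energy at PBE0-D3(BJ)/def2-SVP//B3LYP-D3(BJ)/def2-SVP in the gas phase. The remaining single point, where functional and basis set both differ, yields a barrier of 19.5 kcal/mol above the separated molecules, in electronic energy at ωB97X-D/def2-TZVP//B3LYP-D3(BJ)/def2-SVP in the gas phase.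

What does the whole step release or cost at each level? The geometry's own level has a reaction energy of -24.2 kcal/mol between the separate, relaxed molecules of the two sides, in electronic energy at B3LYP-D3(BJ)/def2-SVP in the gas phase. The second basis set has a reaction energy of -24.3 kcal/mol between the separate, relaxed molecules of the two sides, in electronic energy at B3LYP-D3(BJ)/6-31G(d)//B3LYP-D3(BJ)/def2-SVP in the gas phase. The third basis set has a reaction energy of -17.0 kcal/mol between the separate, relaxed molecules of the two sides, in electronic energy at B3LYP-D3(BJ)/def2-TZVP//B3LYP-D3(BJ)/def2-SVP in the gas phase. The second functional comes to a reaction energy of -32.7 kcal/mol between the separate, relaxed molecules of the two sides, in electronic energy at PBE0-D3(BJ)/def2-SVP//B3LYP-D3(BJ)/def2-SVP in the gas phase. The remaining single point stands at a reaction energy of -23.7 kcal/mol between the separate, relaxed molecules of the two sides, in electronic energy at ωB97X-D/def2-TZVP//B3LYP-D3(BJ)/def2-SVP in the gas phase.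

That leaves the shifts of the barrier, taken in the same order. For the second basis set, in electronic energy in the gas phase, the change from B3LYP-D3(BJ)/def2-SVP to B3LYP-D3(BJ)/6-31G(d)//B3LYP-D3(BJ)/def2-SVP moves the barrier, counted from the separated molecules, by 0.0 kcal/mol: the two values count as about the same. For the third basis set, in electronic energy in the gas phase, the change from B3LYP-D3(BJ)/def2-SVP to B3LYP-D3(BJ)/def2-TZVP//B3LYP-D3(BJ)/def2-SVP raises the barrier, counted from the separated molecules, by 4.1 kcal/mol. Turning to the second functional, in electronic energy in the gas phase, the change from B3LYP-D3(BJ)/def2-SVP to PBE0-D3(BJ)/def2-SVP//B3LYP-D3(BJ)/def2-SVP lowers the barrier, counted from the separated molecules, by 2.5 kcal/mol. For the remaining single point, in electronic energy in the gas phase, the change from B3LYP-D3(BJ)/def2-SVP to ωB97X-D/def2-TZVP//B3LYP-D3(BJ)/def2-SVP raises the barrier, counted from the separated molecules, by 6.8 kcal/mol.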